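Start with what is drawn. In `c1ccc([C:9]#[N+:6][S-:5])cc1` C9 carries the phenyl ring and is joined to N6, and N6 is joined to S5. In `C[Se][CH:2]=[CH2:8]` C2 carries the methylseleno group and C8 is the methylene end. Put sulfur where the selenium stands and you have `CS[CH:2]=[CH2:8]`, the partner in the methylthio member. Here is the methylseleno reaction as drawn: `c1ccc([C:9]#[N+:6][S-:5])cc1.C[Se][CH:2]=[CH2:8]>>C[Se][C@H:2]1[S:5][N:6]=[C:9](c2ccccc2)[CH2:8]1`. The new bonds are C9-C8 and S5-C2. The product, `C[Se][C@@H:2]1[CH2:8][C:9](c2ccccc2)=[N:6][S:5]1`, holds a five-membered ring. Where does the change sit? The varied group stands on C2, an atom that gains a bond.

What would you expect from the structures alone? The forecaster reasoned that selenium should donate less into the double bond than sulfur. The forecaster argued that selenium should also leave the alkene slightly more accepting toward the dipole and should offer a stabilising contact to the approaching S5. The forecaster judged each effect to be small and expected them to cancel in part. The forecaster concluded that the two barriers would lie close together, with the methylseleno member marginally lower.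

The setting, unless another is named: electronic energy, ωB97M-V/def2-TZVP//B3LYP-D3(BJ)/def2-SVP, the gas phase, with a barrier measured from the separated molecules. The blind forecast that the two barriers would come out about the same does not hold: the barrier in electronic energy above the separated molecules at ωB97M-V/def2-TZVP//B3LYP-D3(BJ)/def2-SVP in the gas phase for the methylthio member, 7.6 kcal/mol, is lower than that for the methylseleno member, 9.2 kcal/mol. The barrier in electronic energy above the separated molecules at ωB97M-V/def2-TZVP//B3LYP-D3(BJ)/def2-SVP in the gas phase of the methylseleno member lies 1.6 kcal/mol above that of the methylthio member. On the size of that gap, the blind forecast of 0.6 kcal/mol for the gap between the two barriers in electronic energy above the separated molecules at ωB97M-V/def2-TZVP//B3LYP-D3(BJ)/def2-SVP in the gas phase came out 1.0 kcal/mol too small.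

Now you look at the two transition states. The bond orders are of Wiberg's kind, in the IAO basis and the charges are IAO charges, at B3LYP-D3(BJ)/def2-SVP. The transition state is early in both members. Which bond do you ask about? Start with S5-C2, on the atom that carries the changed group. S5-C2 at the transition state of the methylthio member, 2.98 Å, is longer than that bond at the transition state of the methylseleno member, 2.94 Å. And the other end of the new ring, with the remaining reacting atoms? The two members are about the same in the C9-C8 distance, the charge on C9, the charge on S5 and the charge on C8, all at the transition state. That leaves C2 itself, where the charge on C2 at the transition state of the methylseleno member, -0.26 e, is more negative than that at the transition state of the methylthio member, -0.23 e.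

Where does the step end? The reaction energy in electronic energy between the separate, relaxed molecules of the two sides at ωB97M-V/def2-TZVP//B3LYP-D3(BJ)/def2-SVP in the gas phase for the methylthio member, -53.2 kcal/mol, and that for the methylseleno member, -52.9 kcal/mol, are about the same. And at the level used for the geometries? The barrier in electronic energy above the separated molecules at B3LYP-D3(BJ)/def2-SVP in the gas phase for the methylseleno member, 3.4 kcal/mol, is higher than that for the methylthio member, 1.6 kcal/mol.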